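What happens, bond by bond, when `Cc1cccnc1` meets `O=C(OO)C1CC1`?

Start with what the drawing gives you. The step, with labels on the reacting atoms, is `Cc1ccc[n:3]c1.C1CC1[C:9](=[O:4])[O:6][OH:5]>>Cc1ccc[n+:3]([O-:5])c1.C1CC1[C:9]([OH:4])=[O:6]`. As drawn, from left to right, this step is an oxidation of a pyridine at nitrogen to its N-oxide by a peracid. The pyridine is a six-membered ring with a methyl group on one carbon. N3 is its nitrogen, and one ring carbon separates N3 from the carbon that bears the methyl group. In the peracid, C9 carries the cyclopropyl group, O4 by a double bond and O6 by a single bond. O6 is joined to O5, and O5 carries H5. Two bonds form, N3-O5 and H5-O4, and two break, O5-H5 and O5-O6. At C9, C9-O4 drops to a single bond and O6-C9 rises to a double bond.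

From the structures alone, one would expect the lone pair of N3 to attack O5. The forecaster judged the peracid an ordinary oxidant and expected a barrier typical of peracid oxidations at nitrogen. It reasoned that H5 should stay on O5 at the saddle point and hop to O4 once O5 had passed to N3. The forecaster concluded that N3-O5 would change ahead of O5-H5. The forecaster expected the saddle point to be central. The proton relay should come as a distinct event on the far side, and that would make the path run in two stages.

Now to the calculation. Unless the sentence names something else, read every energy as electronic energy at B3LYP-D3(BJ)/def2-SVP in the gas phase and every barrier as measured from the complex of the two partners. Charges are IAO charges and bond orders are Wiberg bond orders in the IAO basis.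

Where does the transition state lie? The transition state is reached at 45% of the stretch of the path in which the bonds change. Take the bonds at O5 and H5 there: 45% of the way along the stretch of the path in which the bonds change, the electronic energy at B3LYP-D3(BJ)/def2-SVP in the gas phase lies 25.4 kcal/mol above the complex of the two partners; N3-O5 measures 1.81 Å (bond order 0.49), H5-O4 measures 1.60 Å (0.17), O5-H5 measures 1.02 Å (0.69), O5-O6 measures 1.90 Å (0.44).

How far have the four bonds come by then? The blind forecast that the transition state would be central does not hold: at the transition state the four forming and breaking bonds stand, on average, at 29% of their change in bond order; under 40% counts as early and over 60% as late, so it is early; the per cent of the stretch measures something else, the place on the way.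

How high is the climb? The calculation finds a barrier that comes to 30.9 kcal/mol above the complex of the two partners, in electronic energy at ωB97M-V/def2-TZVP//B3LYP-D3(BJ)/def2-SVP in the gas phase. For the path itself it finds a barrier that comes to 25.4 kcal/mol above the complex of the two partners, in electronic energy at B3LYP-D3(BJ)/def2-SVP in the gas phase. The blind forecast of 16.0 kcal/mol for the barrier in electronic energy above the complex of the two partners at B3LYP-D3(BJ)/def2-SVP in the gas phase lies 9.4 kcal/mol under the calculated value.

Do the bonds change together or one after the other? The blind forecast that the path would run in two stages does not hold: along the path the bonds change in one stage. Turning to the sequence: the forecast that N3-O5 would change before O5-H5 along the path holds: along the path O5-H5 lags behind N3-O5. As for the peroxide bond, along the path O5-O6 changes before N3-O5. O5-O6 is half changed at 41% of the stretch of the path in which the bonds change, and N3-O5 is half changed at 58% of that stretch. For the proton, H5-O4 is half changed at 83% of that stretch, and O5-H5 is half changed at 89% of that stretch.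

Then look at H5 and O4: 99% of the way along the stretch of the path in which the bonds change, the electronic energy at B3LYP-D3(BJ)/def2-SVP in the gas phase lies 4.0 kcal/mol below the complex of the two partners; N3-O5 measures 1.38 Å (bond order 1.12), H5-O4 measures 1.07 Å (0.63), O5-H5 measures 1.48 Å (0.22), O5-O6 measures 2.30 Å (0.02). The path goes on beyond the point at 99% of that stretch: the energy there is still 26.8 kcal/mol above the minimum at the product end of the path. The step has a reaction energy that comes to -30.8 kcal/mol between the minima at the two ends of the path, in electronic energy at B3LYP-D3(BJ)/def2-SVP in the gas phase.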